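`[H]/N=[C:6](/C)[O:8][CH2:5][C:1]#C`

C6-C1 has to form in `[H]/N=[C:6](/C)[O:8][CH2:5][C:1]#C>>[O:8]=[CH2:5].[H]/N=[C:6](/C)[C:1]#C`, and C5-C1 and C6-O8 have to break. The steps of one class all share one pattern of changing bonds between the same elements; in this step a carbon-carbon bond forms, a carbon-carbon bond breaks, a carbon-oxygen bond breaks and a carbon-oxygen single bond becomes a double bond; the members are steps that start from one molecule, taken from two public data sets and computed anew. For the class it counts which bonds change and which of them share an atom, nothing else in the molecule; no member has more than 10 non-hydrogen atoms. The reactant `[H]/N=[C:6](/C)[O:8][CH2:5][C:1]#C` is one open chain. C6 is the central carbon of an imidate: it carries a methyl group, a double bond to a nitrogen that bears one hydrogen, and a single bond to O8. O8 links C6 to C5. C5 is a methylene carbon with two hydrogens, and its other neighbour is C1. C1 is one end of a carbon-carbon triple bond, whose far end carries one hydrogen. The four reacting atoms C6, O8, C5 and C1 stand in a row along the chain, with C6 and C1 as the two ends of that row. At the saddle point these reacting atoms form a ring of four atoms. One molecule gives two. C5 and O8 leave as formaldehyde `[CH2:5]=[O:8]`. C5-O8 rises to a double bond. The other product `[H]/N=[C:6](/C)[C:1]#C` has the new C6-C1 bond, which puts the triple bond directly on the imine carbon C6, beside the methyl group and the nitrogen. Geometries from B3LYP-D3(BJ)/def2-SVP; on them electronic energies in the gas phase, barriers from the minimum at the reactant end of the path. At B3LYP/def2-SVP this step's barrier is 85.4 kcal/mol, at B3LYP-D3(BJ)/def2-SVP 83.8 kcal/mol: a move by -1.6 kcal/mol. For that change the class's median is -1.2 kcal/mol over 107 steps computed alike; eight of ten lie between -2.2 kcal/mol and -0.3 kcal/mol; this step lies inside that span. The barrier at B3LYP/def2-SVP with the class's median added came within 1.0 kcal/mol of the barrier at B3LYP-D3(BJ)/def2-SVP in eight of ten or more of these steps: allow for as much on a next step of the class. With nothing added this step's barrier at B3LYP/def2-SVP lies 1.6 kcal/mol from the one at B3LYP-D3(BJ)/def2-SVP; the class's median brings it to 84.2 kcal/mol, which is 0.4 kcal/mol off: within the allowance. This step is itself among the 107 steps counted.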